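`Clc1cc[c:1]([N+:9]#[C-:5])cc1`

Two bonds are at stake: C1-C5 forms and C1-N9 breaks. Nothing else on the list of changes is touched.

The starting molecule is `Clc1cc[c:1]([N+:9]#[C-:5])cc1`. A six-membered carbon ring carries a chlorine atom at one position and, across the ring from it, the isocyanide group. That group is held to the ring through its nitrogen, N9, which is drawn with a positive formal charge, while the terminal carbon, C5, is drawn with a negative one. The product is `Clc1cc[c:1]([C:5]#[N:9])cc1`. Here the same two atoms are still joined by a triple bond, but now C5 is the atom on the ring carbon C1 and N9 is the free end, and the formal charges are gone. So the two-atom unit has to swing round on C1, trading one point of attachment for the other.

That leaves several things open. How many stages does the path have? What do the two contacts to C1 look like on the way up, and again on the way down? Where does the transition state lie, and how high is it?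

The count of stages comes at once: the path has a single stage.

To follow the two contacts, a measure of bonding is needed, and by bond order is meant the Wiberg bond order in the IAO basis, by charge the IAO charge. Energies need a convention as well: the level is B3LYP-D3(BJ)/def2-SVP in the gas phase and the energies are given in electronic energy, unless something else is named; a barrier is counted from the minimum at the reactant end of the path.

On the reactant side of the summit, the thing to look at is the distance from C5 to the ring carbon, set against the hold that N9 has on that same carbon. In the calculation, at 24% of the stretch of the path in which the bonds change the electronic energy at B3LYP-D3(BJ)/def2-SVP in the gas phase is 30.9 kcal/mol above the minimum at the reactant end of the path, with C1-C5 at 2.04 Å (bond order 0.18), C1-N9 at 1.48 Å (0.87).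

Where is the summit itself? On the computed path, the transition state lies at 63% of the stretch of the path in which the bonds change. What does that position mean for its character? Judged by how far the bond changes have come, the transition state is late.

When does each of the two bonds pass the midpoint of its own change? For the new bond, C1-C5 reaches half of its change at 53% of the stretch of the path in which the bonds change. For the old one, C1-N9 reaches half of its change at 57% of that stretch.

Beyond the summit the same two contacts are worth a second look, with the attention now on what remains between N9 and the ring. There, at 74% of the stretch of the path in which the bonds change the electronic energy at B3LYP-D3(BJ)/def2-SVP in the gas phase is 40.1 kcal/mol above the minimum at the reactant end of the path, with C1-C5 at 1.58 Å (bond order 0.82), C1-N9 at 1.92 Å (0.28).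

How high is the climb, then? The optimised path has a 42.0 kcal/mol barrier in electronic energy above the minimum at the reactant end of the path at B3LYP-D3(BJ)/def2-SVP in the gas phase. A single-point energy on the same geometries yields a 37.2 kcal/mol barrier in electronic energy above the minimum at the reactant end of the path at ωB97M-V/def2-TZVP//B3LYP-D3(BJ)/def2-SVP in the gas phase.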